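What sits at the reacting atoms in `C1CO[B:4]([CH2:5][C:2]#[CH:9])O1.[CH2:1]=[O:7]>>C1CO[B:4]([O:7][CH2:1][CH:9]=[C:2]=[CH2:5])O1`? On the left, B4 carries two ring oxygens and the methylene carbon C5, and C5 is joined to C2, which is triple-bonded to C9, a carbon with one hydrogen. The partner is formaldehyde, `[CH2:1]=[O:7]`, where C1 bears two hydrogens and a double bond to O7. The step drawn here, read from left to right, is a propargylboration of an aldehyde, in which the far end of the triple bond takes the carbonyl carbon over a ring of six. What is the boron compound, then? You are looking at `[CH:9]#[C:2][CH2:5][B:4]1OCCO1`, whose ring has five members: one boron, two oxygens and two carbons. Which bonds are new on the right? You find C9-C1, between two carbons, and B4-O7, between boron and oxygen. And which bond is gone? C5-B4 breaks. Three more bonds differ between the two drawings: O7-C1 drops to a single bond, C2-C5 rises to a double bond, and C9-C2, triple on the left, is double on the right. What do you have in the end? The product, `[CH2:5]=[C:2]=[CH:9][CH2:1][O:7][B:4]1OCCO1`, is a single molecule. Its boron has three oxygens; from O7 the chain runs through C1 to C9, and C9, C2 and C5 make up an allene with C2 at its centre and two hydrogens on C5.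

The comparison is of electronic energies in the gas phase; both levels are run on one set of geometries, from B3LYP-D3(BJ)/def2-SVP; reaction energies are differences between the separate, relaxed molecules of the two sides. From M06-2X/def2-TZVP to ωB97M-V/def2-TZVP this step's reaction energy goes from -49.6 kcal/mol to -46.8 kcal/mol, a shift of +2.8 kcal/mol. Over 34 counted steps of this class, the same change of level shifts the reaction energy by +1.7 kcal/mol in the median, by +1.4 kcal/mol to +2.3 kcal/mol in eight of ten; among those counted, this step lies over that span. For a further step of this class, the reaction energy at ωB97M-V/def2-TZVP is estimated as the one at M06-2X/def2-TZVP plus 1.7 kcal/mol, give or take 0.6 kcal/mol, that span's farthest reach from its median; it is the shift's spread that the margin measures: how near either level comes to the true value is another matter. Applied to this step, the rule turns -49.6 kcal/mol into -47.9 kcal/mol (plus 1.7 kcal/mol), where ωB97M-V/def2-TZVP gives -46.8 kcal/mol, 1.1 kcal/mol away, outside the margin.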